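The groups around the reacting atoms can be read off the reaction as drawn: `[CH:1]([C@@H](c1ccccc1)CC(=O)c1ccc(cc1)C(F)(F)F)C(=O)O.c1(ccccc1)S(=O)([CH:8]=[CH2:7])=O>>c1c([C@@H](CC(=O)c2ccc(C(F)(F)F)cc2)[C@@H:1]([CH2:7][CH:8]S(=O)(=O)c2ccccc2)C(O)=O)cccc1`. In the substrate, C1 is the radical carbon and carries a carboxylic acid group. Its neighbour is a stereocentre that bears a phenyl ring and a methylene group joined to a ketone, whose aryl ring has a trifluoromethyl group. In the phenyl vinyl sulfone, C8 carries the phenylsulfonyl group, and C7 is the methylene end of the alkene.

What happens here is an addition of a carbon radical to an alkene with an acceptor group.

Which bonds have to change? C1-C7 forms and C7-C8 turns into a single bond; as drawn, no bond breaks. In the product, C1 is a stereocentre too, and C8 is the carbon drawn as the radical centre, with the phenylsulfonyl group on it.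

Three questions are open. How long is the new bond at the saddle point, and what length does the alkene bond have in that same structure? What is the barrier? Where does the step finish in energy?

The alkene of the reactants has C7-C8 measuring 1.32 Å at the reactant end of the path. The transition state shows C1-C7 measuring 2.22 Å in the transition structure and C7-C8 at 1.36 Å at the saddle. The optimised product has a C1-C7 separation of 1.56 Å at the path's end and C7-C8 at 1.48 Å at the end of the path.

Now the energies. Both energies and geometries were obtained with the neural network potential OrbMol v2. For what comes next, the scale is gas-phase free energy (298 K, 1 atm, low modes after Grimme), from the two partners' complex. The addition of the radical carbon to C7 has an 11.8 kcal/mol barrier. For the step as a whole, the calculation yields a -12.5 kcal/mol reaction energy from start to end of the path. One conformer and arrangement of the partners was followed, and a lower one may exist. The potential imitates ωB97M-V in def2-TZVPD.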